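Question: trace how the sulfine and the alkyne of this step become a ring, and say how high its barrier is and where its transition state lies.

Answer: at the reactant end of the path the two partners stand with every bond as drawn on the left of `C/[CH:7]=[S+:2]/[O-:8].COC(=O)[C:1]#[C:3]C(F)(F)F>>COC(=O)[C:1]1=[C:3](C(F)(F)F)[C@H:7](C)[S:2][O:8]1`. The step drawn here, read from left to right, is a 1,3-dipolar cycloaddition of a sulfine (a thiocarbonyl oxide) to an alkyne.

The sulfine is `C/[CH:7]=[S+:2]/[O-:8]`. C7 carries a methyl group and a hydrogen and is doubly bonded to S2. S2 carries the formal positive charge and is singly bonded to O8, which carries the formal negative charge. The alkyne is `COC(=O)[C:1]#[C:3]C(F)(F)F`. Its triple bond joins C1, which bears the ester group, to C3, which bears the trifluoromethyl group.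

The drawn product is `COC(=O)[C:1]1=[C:3](C(F)(F)F)[C@H:7](C)[S:2][O:8]1`. Its ring has five atoms: C1, C3, C7, S2 and O8. In that ring C3 is bonded to C7 and C1 is bonded to O8, so the carbon with the trifluoromethyl group holds C7 and the carbon with the ester group holds oxygen. C7 keeps its methyl group and its hydrogen, and S2 stays bonded to both C7 and O8. Neither S2 nor O8 carries a formal charge in the drawn product.

Reading the two sides against each other gives the bond changes. Two bonds form, C7-C3 and O8-C1. C7-S2 drops to a single bond, and C3-C1 drops to a double bond.

Three things are open. How high is the barrier? Where on the path does the transition state lie? In how many stages does the path run?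

These questions call for energies and bond orders. The level is B3LYP-D3(BJ)/def2-SVP in the gas phase and the energies are given in electronic energy, unless something else is named; a barrier is counted from the complex of the two partners. In the same way, by bond order is meant the Wiberg bond order in the IAO basis.

The part of the path to follow now is the stretch in which the bonds change, and the atoms to watch are the two pairs that the new bonds join, C7 with C3 and O8 with C1. At 24% of the stretch of the path in which the bonds change the electronic energy at B3LYP-D3(BJ)/def2-SVP in the gas phase is 11.9 kcal/mol above the complex of the two partners, with C7-C3 at 2.48 Å (bond order 0.14), O8-C1 at 2.35 Å (0.13).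

Next comes the top of the climb. The transition state lies at 42% of the stretch of the path in which the bonds change. The saddle point comes out at a barrier of 14.8 kcal/mol in electronic energy above the complex of the two partners at B3LYP-D3(BJ)/def2-SVP in the gas phase. Beside it stands a barrier of 21.0 kcal/mol in electronic energy above the complex of the two partners at ωB97M-V/def2-TZVP//B3LYP-D3(BJ)/def2-SVP in the gas phase.

How far have the bond changes come at that saddle point? Judged by how far the bond changes have come, the transition state is early. And how many stages are there? The path runs in one stage.

Past the saddle point, the same two pairs of atoms are the place to look again, now close to the limit of that stretch. At 98% of the stretch of the path in which the bonds change the electronic energy at B3LYP-D3(BJ)/def2-SVP in the gas phase is 34.0 kcal/mol below the complex of the two partners, with C7-C3 at 1.59 Å (bond order 0.95), O8-C1 at 1.39 Å (1.04). At 98% of that stretch the path is not yet at its end: the energy there lies 25.3 kcal/mol above the minimum at the product end of the path. The calculation gives a reaction energy of -59.3 kcal/mol in electronic energy between the minima at the two ends of the path at B3LYP-D3(BJ)/def2-SVP in the gas phase. Oxidised sulfur needs a larger basis than def2-SVP. With the geometries unchanged, a better level, ωB97M-V/def2-TZVP, gives this step a reaction energy of -51.4 kcal/mol.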